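`O=[N+]([O-])c1cccc([C:6](=[O:8])[SiH3:1])c1`

Look at C6 as drawn: a carbonyl carbon with three neighbours, namely O8 by a double bond, Si1 by a single bond, and a carbon of a benzene ring by a single bond. Si1 carries three hydrogens and is otherwise bonded to C6 alone, so this is the plain silyl group, with no alkyl or aryl group on silicon. O8 is terminal and bonded to C6 alone. The six-membered ring carries one further substituent, a nitro group, and it stands meta to the acyl group: one ring carbon bearing hydrogen lies between the carbon that holds C6 and the carbon that holds the nitrogen. The other ring positions carry hydrogen. The reaction as drawn: `O=[N+]([O-])c1cccc([C:6](=[O:8])[SiH3:1])c1>>O=[N+]([O-])c1cccc([C:6][O:8][SiH3:1])c1`. The step drawn here, read from left to right, is a 1,2-shift of silicon from carbon to oxygen in an acylsilane.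

One molecule goes in and one comes out, and the two are isomers. Three bonds change, all among Si1, C6 and O8. Si1-O8 forms, between two atoms that share no bond in the reactant. Si1-C6 breaks. C6-O8 drops to a single bond. In the product O8 bears two single-bonded neighbours, C6 and Si1, and the silyl group keeps its three hydrogens. C6 has two neighbours, O8 and the ring carbon, and is drawn with no hydrogen and no formal charge, a carbene centre. The ring and the nitro group are drawn alike on both sides, with the formal plus on nitrogen and the formal minus on one oxygen.

Gas phase, electronic energies, barriers from the reactant at its lowest located minimum; the geometries come from B3LYP-D3(BJ)/def2-SVP. This step's barrier reads 29.6 kcal/mol at M06-2X/def2-TZVP and 29.4 kcal/mol at ωB97M-V/def2-TZVP, a move by -0.2 kcal/mol. The 41 steps of its class computed alike show -0.2 kcal/mol in the median for that change, eight of ten between -0.5 kcal/mol and 0.0 kcal/mol: this step lies inside that span. The class's median move, -0.2 kcal/mol, is small: what counts on a next step of this class computed alike is the allowance: the barrier at M06-2X/def2-TZVP with the median added came within 0.3 kcal/mol of the barrier at ωB97M-V/def2-TZVP in eight of ten or more of these steps. For this step too the sum came within the allowance: 29.4 kcal/mol, 0.0 kcal/mol from its barrier at ωB97M-V/def2-TZVP; taken as it is, the barrier at M06-2X/def2-TZVP misses that at ωB97M-V/def2-TZVP by 0.2 kcal/mol; this step is itself among the 41 steps counted.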